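In `C[C:3]([CH:7]=[CH2:5])=[C:9](N)N` four carbon atoms carry the change. C9 bears two amino groups and is drawn with a double bond to C3. C3 carries a methyl group and is joined by a single bond to C7, a carbon with one hydrogen. C7 is in turn drawn with a double bond to the terminal methylene carbon C5. The chain C9, C3, C7, C5 is therefore a diene with both amino groups at one end and an unsubstituted methylene group at the other.

In the product `C[C:3]1=[CH:7][CH2:5][C:9]1(N)N` these ends are joined. C9-C5 forms, and a ring closes. C9-C3 drops to a single bond, C3-C7 rises to a double bond, and C7-C5 drops to a single bond. C9 keeps both amino groups and now has four single bonds, while the methyl group stays on C3, at the new double bond. At the saddle point the reacting atoms form a ring of four atoms. No atom leaves the molecule and none enters it, so the step is an isomerisation.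

The saddle point and the minima on both sides of it were optimised at B3LYP-D3(BJ)/def2-SVP in the gas phase. All other energies are single points on those geometries. Two questions are open. How high is the climb from the open diene to the saddle point, and how does that number move when the level is changed? For the convention, what follows is electronic energy at B3LYP-D3(BJ)/def2-SVP in the gas phase wherever nothing else is named, with each barrier counted from the minimum at the reactant end of the path.

For the climb at the level of the optimisation, the calculation gives a 43.1 kcal/mol barrier in electronic energy above the minimum at the reactant end of the path at B3LYP-D3(BJ)/def2-SVP in the gas phase. The next level gives a 43.4 kcal/mol barrier in electronic energy above the minimum at the reactant end of the path at B3LYP/def2-SVP//B3LYP-D3(BJ)/def2-SVP in the gas phase. Then comes a 44.7 kcal/mol barrier in electronic energy above the minimum at the reactant end of the path at M06-2X/def2-TZVP//B3LYP-D3(BJ)/def2-SVP in the gas phase. The fourth level yields a 43.0 kcal/mol barrier in electronic energy above the minimum at the reactant end of the path at ωB97M-V/def2-TZVP//B3LYP-D3(BJ)/def2-SVP in the gas phase.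

What does the ring closure cost between the two minima? The calculation gives a reaction energy of 15.4 kcal/mol in electronic energy between the minima at the two ends of the path at B3LYP-D3(BJ)/def2-SVP in the gas phase. The second value is a reaction energy of 15.3 kcal/mol in electronic energy between the minima at the two ends of the path at B3LYP/def2-SVP//B3LYP-D3(BJ)/def2-SVP in the gas phase. Next stands a reaction energy of 11.9 kcal/mol in electronic energy between the minima at the two ends of the path at M06-2X/def2-TZVP//B3LYP-D3(BJ)/def2-SVP in the gas phase. The fourth calculation gives a reaction energy of 9.6 kcal/mol in electronic energy between the minima at the two ends of the path at ωB97M-V/def2-TZVP//B3LYP-D3(BJ)/def2-SVP in the gas phase.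

The shifts of the barrier come in the same order of levels. According to the calculation, going from B3LYP-D3(BJ)/def2-SVP to B3LYP/def2-SVP//B3LYP-D3(BJ)/def2-SVP, in electronic energy in the gas phase, moves the barrier, counted from the minimum at the reactant end of the path, by 0.3 kcal/mol, which counts as about the same. For the next level, going from B3LYP-D3(BJ)/def2-SVP to M06-2X/def2-TZVP//B3LYP-D3(BJ)/def2-SVP, in electronic energy in the gas phase, raises the barrier, counted from the minimum at the reactant end of the path, by 1.6 kcal/mol. For the fourth level, going from B3LYP-D3(BJ)/def2-SVP to ωB97M-V/def2-TZVP//B3LYP-D3(BJ)/def2-SVP, in electronic energy in the gas phase, moves the barrier, counted from the minimum at the reactant end of the path, by 0.1 kcal/mol, which counts as about the same.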